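In `COc1ccc(/C=C(\Cl)[S@@+:7](c2cc(OC)c(OC)c(OC)c2)[O-:9])cc1[O-].C[CH2:5][Br:8]>>COc1ccc(/C=C(\Cl)[S@@+:7](c2cc(OC)c(OC)c(OC)c2)[O:9][CH2:5]C)cc1[O-].[Br-:8]`, O9 carries a formal negative charge and sits on S7, a formally positive sulfur that also bears a trimethoxyphenyl ring and a chlorine-substituted alkene carbon. The other ring, joined to the second alkene carbon, carries a methoxy group and, next to it, a second formally negative oxygen. In the bromoethane, C5 is a methylene carbon that bears a methyl group and Br8. As drawn, O9-C5 forms and C5-Br8 breaks. In the product an ethyl group stands on O9, and Br8 is a bromide ion. The change drawn is an SN2 attack on an alkyl halide by an anion.

The forecaster judged O9 a weak nucleophile, since the positive sulfur beside it should hold its charge tightly. The forecaster reasoned that the chlorovinyl group would lower the donor power of O9 further and that the trimethoxyaryl ring would offset this slightly. The remote ring charge was thought to help O9 only through its field and some polarisation. The forecaster expected an uphill step, with bromide leaving into a region of negative potential. The transition state should then be late, with a stretched carbon-bromine bond and a fairly developed carbon-oxygen bond. The forecaster argued that the anionic substrate should do better than a neutral sulfoxide. It reasoned that bringing two species together would add an entropic cost to the barrier.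

The saddle point shows lengths of 1.89 Å for O9-C5 and 2.68 Å for C5-Br8 at the saddle point. The forecast of 1.95 Å for O9-C5 ended up 0.06 Å too long. The forecast of 2.45 Å for C5-Br8 was 0.23 Å too short. For comparison, the two outer structures have C5-Br8 of length 1.97 Å at the start of the path and O9-C5 at 1.47 Å in the path's last minimum.

On bonding and charge, Wiberg bond orders and charges were computed with GFN2-xTB. The saddle point has O9-C5 with a bond order of 0.38 at the transition state, C5-Br8 with a bond order of 0.43 and S7-O9 with a bond order of 1.54. The geometry at C5 has O9-C5-Br8 at 161° in the transition structure. Which partner gives up electrons? The substrate has given up charge at the transition state, and the bromoethane has taken up charge at the transition state.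

How high is the climb? The neural network potential OrbMol v2 provided both geometries and energies. For the energies, barriers count from the separated molecules, as gas-phase free energy (low modes treated after Grimme, at 298 K and 1 atm), if nothing else is said. The calculation yields a barrier of 34.8 kcal/mol. The blind forecast of 30.0 kcal/mol for the barrier turned out 4.8 kcal/mol too low. The step as a whole carries a 44.4 kcal/mol reaction energy, between the separate, relaxed molecules of both sides. A single initial conformer underlies the barrier. The potential aims to copy ωB97M-V/def2-TZVPD.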